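I start from the drawing: `Clc1cccc([N:2]=[N+:5]=[N-:1])c1.C[C:3]#[C:6]c1ccoc1>>C[c:3]1[n:2](-c2cccc(Cl)c2)[n:5][n:1][c:6]1-c1ccoc1`. I take the atoms one at a time. N2 is the nitrogen that carries the benzene ring. That ring has six atoms, and its chlorine stands meta to N2. N5 is the middle nitrogen of the chain, bonded to N2 and to N1, and it bears the formal plus charge. N1 is the terminal nitrogen and bears the formal minus charge. That settles one molecule.

Now the other one, `C[C:3]#[C:6]c1ccoc1`. C3 carries a methyl group. C6 carries the furan ring, a ring of five atoms with one oxygen. The furan ring is joined to C6 through a ring carbon that is not bonded to that oxygen. C3-C6 is the triple bond between the two. As drawn, from left to right, this step is a 1,3-dipolar cycloaddition of an azide to an alkyne.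

The product tells me the pairing. N2 is bonded to C3 there, so the benzene ring and the methyl group stand on neighbouring ring atoms. N1 is bonded to C6, so the furan ring stands on the carbon next to the terminal nitrogen. N2-C3 forms. N1-C6 forms. Those are the two new bonds. The new ring of the product has five atoms, three nitrogens and two carbons. I commit to that map of the structures.

Now I fix the setting for the path. The setting, unless another is named: electronic energy, B3LYP-D3(BJ)/def2-SVP, the gas phase, with a barrier measured from the complex of the two partners. Bond orders are Wiberg bond orders in the IAO basis.

The atoms to watch are N2 and C3, then N1 and C6. 3% into the stretch of the path in which the bonds change, the electronic energy at B3LYP-D3(BJ)/def2-SVP in the gas phase stands at 18.3 kcal/mol above the complex of the two partners; N2-C3 is 2.51 Å long (bond order 0.07), N1-C6 is 2.47 Å long (0.08). The path has a single stage.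

Where does the transition state lie? The transition state comes at 29% of the stretch of the path in which the bonds change.

How high is the climb to it? The climb comes out as a barrier of 23.5 kcal/mol at B3LYP-D3(BJ)/def2-SVP in the gas phase, in electronic energy, above the complex of the two partners, with a barrier of 27.6 kcal/mol at ωB97M-V/def2-TZVP//B3LYP-D3(BJ)/def2-SVP in the gas phase, in electronic energy, above the complex of the two partners right beside it.

How much of their change in bond order have the two forming bonds made at that saddle point? The two forming bonds have made 22% of their change in bond order at the transition state, on average: by that measure (under 40% early, over 60% late) it is early; where it lies on the way, in per cent of the stretch, is another measure.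

I go back to the same atoms, N2 and C3, N1 and C6. 29% into the stretch of the path in which the bonds change, the electronic energy at B3LYP-D3(BJ)/def2-SVP in the gas phase stands at 23.5 kcal/mol above the complex of the two partners; N2-C3 is 2.28 Å long (bond order 0.24), N1-C6 is 2.13 Å long (0.31). The path goes on beyond the point at 29% of that stretch: the energy there is still 84.1 kcal/mol above the minimum at the product end of the path. The calculation gives a reaction energy of -60.6 kcal/mol at B3LYP-D3(BJ)/def2-SVP in the gas phase, in electronic energy, between the minima at the two ends of the path.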